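`Br[c:2]1o[cH:1][cH:7][cH:8]1.O=C(C(F)(F)F)[CH:4]=[CH2:3]`

Six atoms carry the whole change at the saddle point: C2, C8, C7 and C1 of the bromofuran `Br[c:2]1o[cH:1][cH:7][cH:8]1`, and C3 and C4 of the trifluoromethyl vinyl ketone `O=C(C(F)(F)F)[CH:4]=[CH2:3]`. C2 bears the bromine and is joined through the ring oxygen to C1. C4 bears the trifluoroacetyl group, and C3 is the methylene end of the alkene. Written out, the step is `Br[c:2]1o[cH:1][cH:7][cH:8]1.O=C(C(F)(F)F)[CH:4]=[CH2:3]>>O=C(C(F)(F)F)[C@H:4]1[C@@:2]2(Br)O[C@H:1]([CH:7]=[CH:8]2)[CH2:3]1`.

Two bonds form: C2-C4 is a new bond between the brominated carbon and the carbon next to the carbonyl group, and C1-C3 is a new bond between the unsubstituted furan carbon beside oxygen and the methylene end. Within the furan, C2-C8 drops to a single bond, C7-C1 drops to a single bond, and C8-C7 rises to a double bond. In the enone, C4-C3 drops to a single bond. The product `O=C([C@@H]1C[C@H]2C=C[C@]1(Br)O2)C(F)(F)F` is an oxygen-bridged bicycle in which bromine sits at a bridgehead. The transition state located for this case is the exo one, with the enone s-cis.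

The saddle point and the minima on both sides were optimised at B3LYP-D3(BJ)/def2-SVP; every other level discussed below is a single point on those geometries. How high is the barrier at the geometry's own level, and how does the number differ when these structures are re-evaluated elsewhere? As a convention, what follows is electronic energy at B3LYP-D3(BJ)/def2-SVP in the gas phase wherever nothing else is named, with each barrier counted from the separated molecules. The optimisation level itself yields a barrier in electronic energy above the separated molecules at B3LYP-D3(BJ)/def2-SVP in the gas phase that comes to 10.5 kcal/mol, and alongside it stands a -10.7 kcal/mol reaction energy in electronic energy between the separate, relaxed molecules of the two sides at B3LYP-D3(BJ)/def2-SVP in the gas phase.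

The same functional with the triple-zeta basis comes next, where the calculation finds a barrier in electronic energy above the separated molecules at B3LYP-D3(BJ)/def2-TZVP//B3LYP-D3(BJ)/def2-SVP in the gas phase that comes to 13.6 kcal/mol. As for the difference, set against B3LYP-D3(BJ)/def2-SVP, B3LYP-D3(BJ)/def2-TZVP//B3LYP-D3(BJ)/def2-SVP raises the barrier, counted from the separated molecules, by 3.2 kcal/mol, both in electronic energy in the gas phase. The product side at this level corresponds to a -5.6 kcal/mol reaction energy in electronic energy between the separate, relaxed molecules of the two sides at B3LYP-D3(BJ)/def2-TZVP//B3LYP-D3(BJ)/def2-SVP in the gas phase.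

Two single points use the second functional. The one with the Pople basis returns a barrier in electronic energy above the separated molecules at M06-2X/6-31G(d)//B3LYP-D3(BJ)/def2-SVP in the gas phase that comes to 12.8 kcal/mol, paired with a -17.1 kcal/mol reaction energy in electronic energy between the separate, relaxed molecules of the two sides at M06-2X/6-31G(d)//B3LYP-D3(BJ)/def2-SVP in the gas phase. Here set against B3LYP-D3(BJ)/def2-SVP, M06-2X/6-31G(d)//B3LYP-D3(BJ)/def2-SVP raises the barrier, counted from the separated molecules, by 2.3 kcal/mol, both in electronic energy in the gas phase. The other single point has a barrier in electronic energy above the separated molecules at M06-2X/def2-TZVP//B3LYP-D3(BJ)/def2-SVP in the gas phase that comes to 15.4 kcal/mol, and set against B3LYP-D3(BJ)/def2-SVP, M06-2X/def2-TZVP//B3LYP-D3(BJ)/def2-SVP raises the barrier, counted from the separated molecules, by 5.0 kcal/mol, both in electronic energy in the gas phase. Its companion value is a -11.1 kcal/mol reaction energy in electronic energy between the separate, relaxed molecules of the two sides at M06-2X/def2-TZVP//B3LYP-D3(BJ)/def2-SVP in the gas phase.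

What does the remaining level give for the same structures? The computed values are a barrier in electronic energy above the separated molecules at ωB97M-V/def2-TZVP//B3LYP-D3(BJ)/def2-SVP in the gas phase that comes to 15.7 kcal/mol and a -15.0 kcal/mol reaction energy in electronic energy between the separate, relaxed molecules of the two sides at ωB97M-V/def2-TZVP//B3LYP-D3(BJ)/def2-SVP in the gas phase. For this last entry, set against B3LYP-D3(BJ)/def2-SVP, ωB97M-V/def2-TZVP//B3LYP-D3(BJ)/def2-SVP raises the barrier, counted from the separated molecules, by 5.3 kcal/mol, both in electronic energy in the gas phase.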